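The bonds to be made and broken, by their atom labels, can be read straight off the drawn reaction: `FC(F)(F)[CH2:8]/[CH:5]=[CH:6]\[CH:4]=[CH:7]/[CH:2]=[CH2:1]>>FC(F)(F)/[CH:8]=[CH:5]/[CH:6]=[CH:4]\[CH:7]=[CH:2]/[CH3:1]`. The step drawn here, read from left to right, is a [1,7]-sigmatropic hydrogen shift.

The one bond to make is H8-C1, and the one bond to break is H8-C8. Those two atoms sit at opposite ends of one open carbon chain, and I read that chain off by its labels: C1, C2, C7, C4, C6, C5, C8. The starting material is a triene, with its three double bonds drawn at C2-C1, C4-C7 and C5-C6. C1 is a methylene end, bearing two hydrogens. C2, C7, C4, C6 and C5 bear one hydrogen each. Both inner double bonds, C4-C7 and C5-C6, are drawn cis. C8 is the saturated end of the chain: it bears two hydrogens, one of them H8, and it carries the trifluoromethyl group, the one substituent on the chain.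

H8 starts on C8 and ends on C1. The carbon skeleton stays as drawn, since no carbon-carbon link forms or breaks. What changes along the chain is the bond order. C8-C5 rises to a double bond, C6-C4 rises to a double bond, and C7-C2 rises to a double bond. C5-C6 drops to a single bond, C4-C7 drops to a single bond, and C2-C1 drops to a single bond.

The product is again an open-chain triene, now with a methyl end at C1 that holds H8. C8 bears one hydrogen and the trifluoromethyl group, and that group is drawn trans to C6 across the new C8-C5 double bond. The new C6-C4 and C7-C2 double bonds are both drawn cis.

Both barriers count from the reactant at its lowest located minimum, at B3LYP-D3(BJ)/def2-SVP in the gas phase, with geometries and harmonic frequencies of that level; in this class one molecule passes through the saddle point. The energy that vibrations keep at absolute zero, the zero-point energy, differs between starting point and saddle point: that difference is added. In electronic energy 21.2 kcal/mol, with zero-point energy 18.6 kcal/mol: this reaction's correction comes to -2.6 kcal/mol. Four in five of 333 counted reactions of the class show a correction from -3.0 kcal/mol to -2.2 kcal/mol, median -2.6 kcal/mol. What to try on a further reaction of the class: take off 2.6 kcal/mol, allow a margin of 0.4 kcal/mol; at least four cases in five stayed inside that. Here: 18.6 kcal/mol with the median correction, 18.6 kcal/mol by the calculation: 0.0 kcal/mol apart, inside the margin.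

How often such an estimate holds was counted on some computed cases of the class; for further cases it may hold less often.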